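Notes to self on a pair of ring closures. Start from the drawings. The hydroxy member is `C[c:8]1[n:1][c:7](C)[nH][c:4]1O>>C[C:8]1=[N:1][C:7]2(C)N[C:4]12O` and the hydrogen member is `C[c:8]1[n:1][c:7](C)[nH][cH:4]1>>C[C:8]1=[N:1][C:7]2(C)N[CH:4]12`. Both start from a five-membered ring with two nitrogens. C7 sits between the two nitrogens and carries a methyl group. C8 carries the other methyl group and is bonded to N1 and to C4. The one change sits on C4 itself: a hydroxy group in `C[c:7]1[n:1][c:8](C)[c:4](O)[nH]1`, a hydrogen in `C[c:8]1[cH:4][nH][c:7](C)[n:1]1`. C4 is an atom that gets a new bond, the substituent is directly on a reacting centre. In both members C4-C7 forms across the ring. That closes a three-membered ring with the nitrogen that bears hydrogen, fused to a four-membered ring that contains N1.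

What would one say from the structures alone? The forecaster reasoned that the oxygen lone pair feeds into the ring pi system of the reactant and that part of this would be given up as C4 goes tetrahedral. Against that, the forecaster argued that the same donation would make the ring more willing to bend and to gather electron density at C4, though the latter is probably mistaken, since a pi donor on C4 pushes density towards C8 rather than onto its own carbon. It reasoned that a tetrahedral C4 bearing both oxygen and nitrogen would be stabilised by the two heteroatoms helping each other. The forecaster assumed that this help would already be felt at the saddle point. A geminal group on C4 was also expected to ease closure of the small ring. On balance the forecaster expected the hydroxy member to have the lower barrier.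

Convention for the energies: what follows is electronic energy at ωB97M-V/def2-TZVP on geometries from B3LYP-D3(BJ)/def2-SVP in the gas phase wherever nothing else is named, with each barrier counted from the minimum at the reactant end of the path. On which member lies below: the blind forecast that the hydroxy member would have the lower barrier does not hold: the barrier in electronic energy above the minimum at the reactant end of the path at ωB97M-V/def2-TZVP//B3LYP-D3(BJ)/def2-SVP in the gas phase for the hydrogen member, 96.8 kcal/mol, is lower than that for the hydroxy member, 99.1 kcal/mol. The calculation gives the difference directly: the barrier in electronic energy above the minimum at the reactant end of the path at ωB97M-V/def2-TZVP//B3LYP-D3(BJ)/def2-SVP in the gas phase of the hydroxy member lies 2.3 kcal/mol above that of the hydrogen member. On the size of the gap: the blind forecast of 3.0 kcal/mol for the gap by which the hydroxy member would lie below the other, both barriers taken in electronic energy above the minimum at the reactant end of the path at ωB97M-V/def2-TZVP//B3LYP-D3(BJ)/def2-SVP in the gas phase, came out 5.3 kcal/mol too large.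

Now the two transition states, starting with the new bond at the substituted carbon. According to the calculation, C4-C7 at the transition state of the hydroxy member, 1.97 Å, is longer than C7-C4 at the transition state of the hydrogen member, 1.84 Å. On position along the path, the transition state is early in both members. For the end of the step the calculation gives that the reaction energy in electronic energy between the minima at the two ends of the path at ωB97M-V/def2-TZVP//B3LYP-D3(BJ)/def2-SVP in the gas phase for the hydroxy member, 70.4 kcal/mol, is lower than that for the hydrogen member, 72.5 kcal/mol.

Next the charges, and for those the bond orders are of Wiberg's kind, in the IAO basis and the charges are IAO charges, at B3LYP-D3(BJ)/def2-SVP. At the carbon that carries the varied group, the calculation finds that the charge on C4 at the transition state of the hydrogen member, -0.26 e, is more negative than that at the transition state of the hydroxy member, 0.00 e. At its bonding partner, the charge on C7 at the transition state of the hydrogen member, 0.44 e, is more positive than that at the transition state of the hydroxy member, 0.39 e. Which charge goes with the barrier in this pair?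

In this pair the lower barrier in electronic energy above the minimum at the reactant end of the path at ωB97M-V/def2-TZVP//B3LYP-D3(BJ)/def2-SVP in the gas phase goes with the more positive charge on C7 at the transition state.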